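The step as drawn is `c1(c(cc(O)cc1Cc1c(OC[CH:8]=[CH2:9])[c:5]c(oc1=O)C)Cl)O>>C(c1c2OC[CH:8][CH2:9][c:5]2c(C)oc1=O)c1c(O)c(cc(c1)O)Cl`. C5 is a ring carbon that carries an open valence and bears no hydrogen. One ring neighbour of C5 bears the methyl group. The other bears the ether oxygen, and from that oxygen a methylene group leads to C8, with C9 as the terminal carbon of the double bond. The chlorinated phenol hangs on a methylene group two ring positions from C5, and none of its bonds changes in the drawn step. As drawn, the step is an attack of an aryl radical on an allyl group that makes a six-membered ring.

Reading across to the product, one bond forms, C9-C5. C9-C8 becomes single, and the open valence sits on C8 in the product. The new ring contains C5, C9, C8, the methylene carbon, the ether oxygen and the ring carbon bearing that oxygen.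

How far apart are C9 and C5 in the transition structure, and how much has the double bond stretched there? The calculation finds a C9-C5 distance of 2.35 Å in the transition state, with C9-C8 measuring 1.34 Å at the transition state. For comparison, the optimised reactant has C9-C8 measuring 1.32 Å at the start of the path. On the other side of the step stand a C9-C5 distance of 1.51 Å in the path's last minimum and a C9-C8 distance of 1.48 Å at the product end of the path.

How high is the barrier, and where does the step finish? For the energies, gas-phase electronic energy is meant, measured from the path's first minimum. The energies and structures are those of OrbMol v2 (a neural network potential). The calculation puts a 4.4 kcal/mol barrier on this ring closure. The step comes out with a -41.4 kcal/mol reaction energy between the minima at either end. The path started from one initial conformer. The potential aims to copy ωB97M-V in def2-TZVPD.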